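In the step `C(N(O)CCCN1C(C=CC1=O)=O)(/[CH:3]=[CH:6]/c1ccc(Cl)cc1Cl)=O.[cH:8]1[cH:7]o[cH:4][cH:2]1>>C1C(N(CCCN(O)C(=O)[C@@H:3]2[C@H:4]3[CH:2]=[CH:8][C@H:7](O3)[C@H:6]2c2ccc(cc2Cl)Cl)C(=O)C=1)=O`, which of the new carbon-carbon bonds, C6-C7 or C3-C4, is the shorter at the saddle point, and what is the barrier?

In kind, the step is a Diels-Alder reaction.

In the substrate, C3 and C6 are the alkene carbons. C3 carries the carbonyl group of an amide whose nitrogen bears a hydroxyl group, and C6 carries a phenyl ring with two chlorine atoms. A three-carbon chain links that nitrogen to a five-membered imide ring, whose carbon-carbon double bond is unlabelled and stands unchanged in the product. In the furan, C7 and C4 are the ring carbons bonded to oxygen, and C8 and C2 lie between them.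

C6-C7 forms and C3-C4 forms. C3-C6, C7-C8 and C2-C4 each drop to a single bond, and C8-C2 turns into a double bond. In the product, a ring joins C3, C6, C7, C8, C2 and C4, and the furan oxygen bridges C7 and C4. The neural network potential OrbMol v2 produced structures and energies. The potential approximates ωB97M-V with def2-TZVPD. A small network taught on like steps at the potential's target DFT level corrected geometries and energies alike.

C3 and C6 carry different groups, so the question is whether the new bonds differ at the saddle point. C3-C4 at the saddle, 2.15 Å, is longer than C6-C7, 2.06 Å. In the product, the optimised structure has C6-C7 of length 1.56 Å in the path's last minimum and C3-C4 at 1.57 Å at the product end.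

How far have the bonds changed at the transition state? GFN2-xTB provided charges and Wiberg bond orders. The new bonds show a bond order of 0.39 for C6-C7 in the transition state and a bond order of 0.34 for C3-C4. The alkene bond shows a bond order of 1.39 for C3-C6. The furan ring shows a bond order of 1.28 for C7-C8, a bond order of 1.57 for C8-C2 and a bond order of 1.30 for C2-C4.

Which partner gives electrons? The furan has given up electron density at the saddle point, and the substrate has taken up electron density at the transition state.

Now the energies. For these, gas-phase electronic energy is meant, counted from the partners' complex. The calculation finds a barrier that comes to 25.7 kcal/mol. For the step as a whole, the computed result is a -4.7 kcal/mol reaction energy, between the minima at either end. The barrier counts from one conformer and arrangement of the partners, and a lower one is not ruled out. The carbonyl group on the alkene lies away from the diene (exo), and the other approach is not told here.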